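The forecaster thought of a single ring closure on seeing `Cc1ccc([C:2](=[O:1])[CH:9]=[C:4]=[O:8])cc1.CO[C:10]#[CH:7]>>CO[c:10]1[o:1][c:2](-c2ccc(C)cc2)[cH:9][c:4](=[O:8])[cH:7]1`. The step drawn here, read from left to right, is a [4+2] cycloaddition of an alpha-oxoketene with an alkyne to a 4H-pyran-4-one. Partner A is `Cc1ccc([C:2](=[O:1])[CH:9]=[C:4]=[O:8])cc1`, which bears O1, C2, C4, O8 and C9, and partner B is `[CH:7]#[C:10]OC`, which bears C7 and C10.

What can be read off the drawing? In partner A the carbonyl carbon C2 bears the tolyl ring and is joined through C9 to the ketene carbon C4, which holds O8. In partner B the methoxy group stands on C10, and C7 is the terminal carbon with its hydrogen. Two bonds form, O1-C10 and C4-C7. The product carries a six-membered ring.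

Which contact should come first? The forecaster reasoned that C4 was the most electrophilic site, though on the mistaken ground that it stood between two carbonyl-type ends, when C4 is itself the ketene's carbonyl carbon. It reasoned that the methoxy group would make C7 nucleophilic and would stabilise positive charge at C10. The natural first contact should be C7 attacking C4. Closure at O1-C10 should lag behind that contact.

What should the saddle point look like? The forecaster expected a moderately short C4-C7 distance and a long O1-C10 distance. It judged the barrier from two points: the partners should be well matched in polarity, and no strong bond should have to be sacrificed. The forecaster concluded that the transition state should be early since the geometry should still resemble the separated partners.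

How high is the barrier? The level is M06-2X/def2-TZVP//B3LYP-D3(BJ)/def2-SVP in the gas phase and the energies are given in electronic energy, unless something else is named; a barrier is counted from the separated molecules. A breakdown of the climb comes at the double-zeta level named in its own words: the 16.3 kcal/mol of electronic energy to distort partner A, the 5.5 kcal/mol of electronic energy to distort partner B and the electronic interaction energy of -18.6 kcal/mol between them add up to the barrier of 3.2 kcal/mol in electronic energy above the separated molecules at B3LYP-D3(BJ)/def2-SVP in the gas phase. The calculation arrives at a barrier of 10.5 kcal/mol in electronic energy above the separated molecules at M06-2X/def2-TZVP//B3LYP-D3(BJ)/def2-SVP in the gas phase. The blind forecast of 13.0 kcal/mol for the barrier in electronic energy above the separated molecules at M06-2X/def2-TZVP//B3LYP-D3(BJ)/def2-SVP in the gas phase was 2.5 kcal/mol too high.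

What does the whole step release? Between the two sides stands a -70.4 kcal/mol reaction energy in electronic energy between the separate, relaxed molecules of the two sides at M06-2X/def2-TZVP//B3LYP-D3(BJ)/def2-SVP in the gas phase. Does the path pause on the way? The path runs in one stage.

Which orbital pair lies closer? The gap from the HOMO of partner A to the LUMO of partner B at B3LYP-D3(BJ)/def2-SVP, 8.3 eV, is larger than the gap from the HOMO of partner B to the LUMO of partner A at B3LYP-D3(BJ)/def2-SVP, 4.9 eV.

How much charge has moved by the saddle point? By bond order is meant the Wiberg bond order in the IAO basis, by charge the IAO charge, at B3LYP-D3(BJ)/def2-SVP. In this structure, partner A has taken up 0.23 e of charge at the transition state, and partner B has given up 0.23 e of charge at the transition state.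

Now the distances, beginning with the new carbon-carbon bond. The optimised saddle point has C4-C7 measuring 2.10 Å at the transition state. The forecast of 2.05 Å for C4-C7 was 0.05 Å too short, which counts as a hit. The new carbon-oxygen bond stands at O1-C10 measuring 2.64 Å. The forecast of 2.75 Å for O1-C10 was 0.11 Å too long, which counts as a hit. The closed ring has C4-C7 measuring 1.46 Å at the product end of the path and O1-C10 measuring 1.35 Å.

How far have the two forming bonds come? The motion across the saddle point carries a single imaginary frequency of 253i cm-1, and C4-C7 makes up 95% of the stretching of the two forming bonds in the imaginary mode. In terms of bonding, the bond order of O1-C10 at the transition state, 0.03, is smaller than that of C4-C7, 0.31. C4-C7 has covered 28% of the way to its product bond order at the transition state, and O1-C10 has covered 2% of the way to its product bond order. On average the two forming bonds stand at 15% of their change in bond order. The blind forecast that the transition state would be early holds: this is an early transition state.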